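`N#C[C:11]1=[C:8](C#N)[C@H:7]2[CH2:9][CH2:4][C@@H:5]1[CH:2]=[C:10]2c1cccc(Cl)c1`

C5 and C7 are the two bridgehead carbons, and the two-carbon bridge C4-C9 spans them. C5 is bonded to C11, which bears a cyano group, and to C2, which bears a hydrogen. C7 is bonded to C8, which also bears a cyano group, and to C10, which bears the chlorophenyl group. As drawn, C8-C11 and C2-C10 are the two double bonds of the reactant. The step as drawn is `N#C[C:11]1=[C:8](C#N)[C@H:7]2[CH2:9][CH2:4][C@@H:5]1[CH:2]=[C:10]2c1cccc(Cl)c1>>N#C[c:11]1[c:8](C#N)[cH:7][c:10](-c2cccc(Cl)c2)[cH:2][cH:5]1.[CH2:9]=[CH2:4]`. The step drawn here, read from left to right, is a retro-Diels-Alder loss of an alkene from a bicyclooctadiene to an arene. The bonds C7-C9 and C5-C4 break, which sets free `C=C` and leaves the arene `N#C[c:11]1[cH:5][cH:2][c:10](-c2cccc(Cl)c2)[cH:7][c:8]1C#N`. The bonds C7-C8, C7-C10, C11-C5 and C5-C2 are drawn single in the reactant, and in the product all four are ring bonds of the arene, while C4-C9 goes from single to double.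

From these structures one would expect a single transition state and no intermediate, so the path should run in one stage. The forecaster reasoned, mistakenly, that partial radical character at C7 would spread onto the aryl ring on C10; as C10 is the middle carbon of an allyl unit, that character can reach C2 but not the aryl ring. On the forecaster's premise, C7-C9 should change before C5-C4. The forecaster argued that the pull toward the benzene ring and the cyano groups should make this loss of the bridge easier than a generic one. It expected a lowered barrier and an early transition state.

For the path, what follows is electronic energy at B3LYP-D3(BJ)/def2-SVP in the gas phase wherever nothing else is named, with each barrier counted from the minimum at the reactant end of the path. Throughout, by bond order is meant the Wiberg bond order in the IAO basis. For C7-C9 and C5-C4, at 24% of the stretch of the path in which the bonds change the electronic energy at B3LYP-D3(BJ)/def2-SVP in the gas phase is 23.1 kcal/mol above the minimum at the reactant end of the path, with C7-C9 at 1.87 Å (bond order 0.75), C5-C4 at 1.92 Å (0.72). Where does the transition state lie? The transition state comes at 46% of the stretch of the path in which the bonds change. Do the two bonds break in sequence? The blind forecast that C7-C9 would change before C5-C4 along the path does not hold: along the path C5-C4 and C7-C9 change together. Bond by bond, C7-C9 reaches half of its change at 45% of the stretch of the path in which the bonds change, and C5-C4 reaches half of its change at 43% of that stretch. At the saddle point itself, C5-C4 and C7-C9 are about equally far along at the transition state. The blind forecast that the transition state would be early does not hold: judged by how far the bond changes have come at the transition state, 52% on average (under 40% early, over 60% late), the transition state is central; the per cent of the stretch says where it lies on the way, which is another measure.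

How high is the barrier? The calculation gives a barrier in electronic energy above the minimum at the reactant end of the path at ωB97M-V/def2-TZVP//B3LYP-D3(BJ)/def2-SVP in the gas phase that comes to 36.7 kcal/mol. Beside it stands a barrier in electronic energy above the minimum at the reactant end of the path at B3LYP-D3(BJ)/def2-SVP in the gas phase that comes to 30.9 kcal/mol. The blind forecast of 26.0 kcal/mol for the barrier in electronic energy above the minimum at the reactant end of the path at B3LYP-D3(BJ)/def2-SVP in the gas phase was 4.9 kcal/mol too low. As to the shape of the path, the blind forecast that the path would run in one stage holds: along the path the bonds change in one stage.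

Back at C7-C9 and C5-C4, at 99% of the stretch of the path in which the bonds change the electronic energy at B3LYP-D3(BJ)/def2-SVP in the gas phase is 12.6 kcal/mol above the minimum at the reactant end of the path, with C7-C9 at 2.62 Å (bond order 0.06), C5-C4 at 2.65 Å (0.05). At 99% of that stretch the path is not yet at its end: the energy there lies 12.4 kcal/mol above the minimum at the product end of the path. The step as a whole has a reaction energy in electronic energy between the minima at the two ends of the path at B3LYP-D3(BJ)/def2-SVP in the gas phase that comes to 0.2 kcal/mol.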